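`C[c:11]1[n:1][cH:7][cH:5][n:9][n:8]1.CC(=O)[C:6](C)=[CH2:4]>>CC(=O)[C@@:6]1(C)[C@H:5]2[CH:7]=[N:1][C@:11](C)([N:8]=[N:9]2)[CH2:4]1`

`C[c:11]1[n:1][cH:7][cH:5][n:9][n:8]1.C[C:6](C)=[CH2:4]>>C[C@:11]12[N:1]=[CH:7][C@H:5]([N:9]=[N:8]1)[C:6](C)(C)[CH2:4]2`

Taken from left to right as drawn, each of the two reactions is a Diels-Alder reaction of an azine with an alkene or allene.

One group separates the two drawings: C6 of the alkene carries an acetyl group in the acetyl member and a methyl group in the methyl member. The left-hand side of each reaction holds two molecules. One is the same in both members: a six-membered ring of C11, N1, C7, C5, N9 and N8, with three ring nitrogens and a methyl group on C11. The other is the alkene, with its double bond between the methylene carbon C4 and C6, and with a further methyl group on C6. The right-hand side holds one bicyclic molecule, in which C11 and C5 are joined by three bridges of two atoms each: N8-N9, N1-C7 and C4-C6. For both reactions, two bonds form: C11-C4 and C5-C6. C4-C6 drops to a single bond, and so do C11-N8, C11-N1, N9-C5 and C7-C5, while N8-N9 and N1-C7 rise to double bonds. The changed group sits on C6 on both sides, directly on an atom whose bonds change: on the left at one end of the alkene double bond, on the right on a ring carbon bonded to C5 and C4.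

Only the medium changes; the reaction energies stay electronic and at B3LYP-D3(BJ)/def2-SVP; both reaction energies are defined alike: the difference between the separate, relaxed molecules of the two sides, with the left-hand side subtracted; the four numbers rest on the structures optimised in the gas phase; two reaction energies within 1.0 kcal/mol of each other are too close to call; otherwise the more negative one is named as the lower.

Taken in the gas phase, the reaction energy is -10.6 kcal/mol in the acetyl member's case and -12.5 kcal/mol in the methyl member's; the two differ by 1.9 kcal/mol, with the methyl member the lower.

The reaction energies in a conductor-like polarizable continuum model of acetonitrile are -9.4 kcal/mol (the acetyl member) and -11.4 kcal/mol (the methyl member); the two differ by 2.0 kcal/mol, with the methyl member the lower.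

On paper, the methyl member's reaction forwards and the acetyl member's backwards add up to an exchange, whose energy is the methyl member's reaction energy less the acetyl member's.

The shifts from the gas phase to the conductor-like model of acetonitrile are +1.2 kcal/mol (the acetyl member) and +1.1 kcal/mol (the methyl member); the difference between the two changes by 0.1 kcal/mol, from -1.9 kcal/mol to -2.0 kcal/mol.

The count for this class covers 319 pairs built from 277 reactions: by size, reaction energies shift by 1.5 kcal/mol in the median and differences change by 0.7 kcal/mol; eight in ten differences change by no more than 1.3 kcal/mol; a lower member can be named in the gas phase in 233 pairs: in the conductor-like model of acetonitrile the same member is lower in 207, the other in none, and the call is too close in 26; the pairs counted for the class include this pair.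

If a pair is a new one of this class, the difference in the gas phase serves as the estimate in the conductor-like model of acetonitrile, to within 1.3 kcal/mol eight times out of ten; of the 233 ranked pairs the ranking survives in 207; single reaction energies are shifted at least twice as much, 1.5 kcal/mol against 0.7 kcal/mol in the median; the counts compare one setting with the other and give no verdict on the continuum model.

In this pair the difference changes by 0.1 kcal/mol, within the rule's 1.3 kcal/mol; the methyl member stays the lower member, in the gas phase and in the conductor-like model of acetonitrile.

How often such an estimate holds was counted on some computed cases of the class; for further cases it may hold less often.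

The gas-phase reaction energies are better taken from ωB97M-V/def2-TZVP, which on the same geometries gives -15.9 kcal/mol for the acetyl member and -17.1 kcal/mol for the methyl member.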